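Notes to self on a chain of two computed steps: structures and bonds come up front, energies at the back.

The first structure is `CC1(N)NC1(N)O`, a three-membered ring made of two carbons and one nitrogen. With labels it reads `C[C:8]1(N)[NH:1][C:2]1([OH:9])[NH2:4]`. The ring atoms are C8, N1 and C2. C8 carries a methyl group and an amino group. C2 carries the hydroxyl group, whose oxygen is O9, and an amino group whose nitrogen is N4. H4 is one of the hydrogens on N4. What the opening step changes: in step 1 C8-O9 forms and C8-N1 and C2-O9 break.

Reading that against the drawing. C8-N1 is one of the ring bonds; with it broken there is no ring. C2-O9 ties the hydroxyl group to C2, and it breaks. C8-O9 is the new bond, and it puts the hydroxyl group on the neighbouring carbon. The carbon-carbon bond of the ring is kept.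

That gives `[H]/N=C(/N)C(C)(N)O`, with labels `[H]/[N:1]=[C:2](/[NH2:4])[C:8](C)(N)[OH:9]`. It is an open chain. C8 has four neighbours: the methyl carbon, the amino nitrogen, O9 and C2. C2 has three neighbours: C8, the amino nitrogen N4, and N1. C2-N1, single in the ring, rises to a double bond in the product, and N1 keeps its one hydrogen. Side by side: in the reactant O9 sits on C2 and N1 bridges the two carbons; in the product O9 sits on C8 and N1 is bonded to C2 alone.

At the saddle point the reacting atoms C8, N1, C2 and O9 form a ring of four atoms. How wide are the three changing contacts there? The optimised structure has lengths of 2.40 Å for C8-N1 and 1.71 Å for C2-O9 and 2.28 Å for C8-O9 at the saddle point of step 1. A note on terms: by bond order is meant the Wiberg bond order in the IAO basis, by charge the IAO charge, at B3LYP-D3(BJ)/def2-SVP on the data set's geometries. How much bonding do the two breaking bonds keep, and how much does the new one have? For the breaking pair the calculation finds a C8-N1 bond order of 0.14 at the saddle point of step 1 and a C2-O9 bond order of 0.52. The forming bond shows a C8-O9 bond order of 0.14, and beside it stands a C2-N1 bond order of 1.46.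

An atom keeps its label through the whole chain. Among like atoms of a molecule, which one carries a label on is our convention, no finding.

The second step works on the open-chain molecule just read. In step 2 C8-H4 forms and N4-H4 and C8-C2 break. In the drawing H4 sits on N4, the amino nitrogen on C2, and C8 is the carbon next to C2. N4-H4 breaks and C8-H4 is the new bond: this hydrogen is on nitrogen in the reactant and on carbon in the product. C8-C2 is the only link between the two parts of the molecule; with it broken there are two molecules.

The products are `CC(N)O` and `N=C=N`, with labels `C[CH:8](N)[OH:9]` and `[NH:1]=[C:2]=[NH:4]`. In the former, C8 carries the methyl group, the amino group, the hydroxyl group and the former H4, so the place that C2 had among its four neighbours belongs to a hydrogen. In the latter, the carbon sits between two nitrogens with a double bond to each, and each nitrogen has one hydrogen. C2-N4, single in the reactant, rises to a double bond in this product.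

At the saddle point of this step the reacting atoms C8, C2, N4 and H4 form a ring of four atoms. Where does H4 sit between its two partners, and how wide is the carbon-carbon gap? The computed geometry has lengths of 1.57 Å for C8-H4 and 1.21 Å for N4-H4 and 2.31 Å for C8-C2 at the saddle point of step 2. In bond orders, the hydrogen has a C8-H4 bond order of 0.25 and an N4-H4 bond order of 0.49. The breaking carbon-carbon bond shows a C8-C2 bond order of 0.23, and next to it stands a C2-N4 bond order of 1.52.

From the first structure to the last, by the labels: C8-O9 and C8-H4 are there at the end and were not at the start; C8-N1, C2-O9, N4-H4 and C8-C2 were there at the start and are not at the end.

Questions the drawings leave to the energies: how high is each saddle point, where does the middle molecule lie against the two outer sides, and which barrier is the larger?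

At B3LYP-D3/TZVP in the gas phase, all energies are electronic energies, without zero-point or thermal corrections; a barrier counts from the side before its step, each molecule optimised on its own. The energies are the RGD1 data set's own, at B3LYP-D3/TZVP; the set tied each saddle point to its reaction by a trained classifier and reports no path followed from any of them at a DFT level; bond orders and charges are ours, at B3LYP-D3(BJ)/def2-SVP on its geometries. The data set lists step 1 in the opposite direction: there the side told here as the reactant is listed as the product, and the barrier told here is counted from the data set's own energies of the saddle point and of that side. No number here says that a molecule would take this road. Each step stands in the data set as an entry of its own, and we have laid them end to end: one entry's product is the next entry's reactant, and its energies in the two entries agree within 0.05 kcal/mol. The profile in kcal/mol, heights counted from the starting molecule: step 1, a barrier of 28.5 to a saddle point at 28.5, product at -26.6; step 2, a barrier of 97.7 to a saddle point at 71.1, products at -5.6.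

The first pair of statements is about the middle molecule and what stands on either side of it. From the product of step 1 the way back is lower than the way on: 55.1 kcal/mol back over step 1's saddle point, 97.7 kcal/mol on over step 2's. The bookkeeping for the second saddle point: the product of step 1 lies 26.6 kcal/mol below the starting molecule; step 2's barrier is 97.7 kcal/mol; so its saddle point lies 71.1 kcal/mol above the starting molecule.

The remaining statements are about the chain as a whole. The end of this chain lies 5.6 kcal/mol below the starting molecule. The saddle point of step 2, 71.1 kcal/mol above the starting molecule, is the highest point of this chain. From the product of step 1 to the saddle point of step 2 this chain rises by 97.7 kcal/mol: the largest rise from any of its points to a later saddle point. Judged by electronic energy, step 2 is the slowest step of this chain: its barrier, 97.7 kcal/mol, is the largest, and it is also the largest rise to any later saddle point.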